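`Fc1ccc(-[n:6]2[n:5][cH:4][n:8][n:1]2)cc1`

I start with what is drawn. The reactant holds a five-membered ring of four nitrogens and one carbon. A para-fluorophenyl group sits on N6. In the ring, N6 has N5 and N1 as neighbours. C4 carries the only ring hydrogen and stands between N5 and N8. I write the step down: `Fc1ccc(-[n:6]2[n:5][cH:4][n:8][n:1]2)cc1>>Fc1ccc([N-:6][N+:5]#[CH:4])cc1.[N:8]#[N:1]`. The step drawn here, read from left to right, is a loss of dinitrogen from a 2-substituted tetrazole to a nitrile imine. I read off the two bonds that break: C4-N8 and N6-N1. N8 and N1 leave as dinitrogen. C4, N5 and N6 stay with the aryl group.

What would one expect from these structures alone? The forecaster pictured both bonds lengthening in one stage through a single transition state. The forecaster thought N6-N1 would be weaker than C4-N8. It reasoned that the aryl group on N6 could help carry a developing negative charge once that bond stretched. The forecaster argued that C4-N8 should wait for the triple bond between N5 and C4 to build up. It expected N6-N1 to run ahead of C4-N8. The forecaster reasoned that ring stabilization would be lost and that the nitrile imine would be a costly dipole. It expected the new triple bond of dinitrogen to pay back only part of that. The forecaster judged the barrier height from that balance. It expected the step to run uphill. That should shift the transition state toward the products. With both bonds only partly broken, the transition state should still count as central.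

Now I follow the path. Here the level is B3LYP-D3(BJ)/def2-SVP in the gas phase, energies are told in electronic energy and a barrier is measured from the minimum at the reactant end of the path, save where something else is named. By bond order is meant the Wiberg bond order in the IAO basis, by charge the IAO charge. I check C4-N8 and N6-N1 at one point on the way: 25% of the way along the stretch of the path in which the bonds change, the electronic energy at B3LYP-D3(BJ)/def2-SVP in the gas phase lies 26.5 kcal/mol above the minimum at the reactant end of the path; C4-N8 measures 1.38 Å (bond order 1.19), N6-N1 measures 1.84 Å (0.70).

Which of the two bonds moves first? The blind forecast that N6-N1 would change before C4-N8 along the path holds: along the path N6-N1 changes before C4-N8. I pin that down bond by bond: N6-N1 is half changed at 30% of the stretch of the path in which the bonds change, and C4-N8 is half changed at 62% of that stretch.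

What shape does the path have? The blind forecast that the path would run in one stage does not hold: the path runs in two stages through a single transition state, with no minimum between them.

Where does the transition state lie? The transition state comes at 66% of the stretch of the path in which the bonds change. The blind forecast that the transition state would be central does not hold: the two breaking bonds have made 70% of their change in bond order at the transition state, on average: by that measure (under 40% early, over 60% late) it is late; where it lies on the way, in per cent of the stretch, is another measure.

How high is it? I have two values for the height. The first is a 48.3 kcal/mol barrier above the minimum at the reactant end of the path, in electronic energy at ωB97M-V/def2-TZVP//B3LYP-D3(BJ)/def2-SVP in the gas phase. The second is a 40.4 kcal/mol barrier above the minimum at the reactant end of the path, in electronic energy at B3LYP-D3(BJ)/def2-SVP in the gas phase. The blind forecast of 42.0 kcal/mol for the barrier in electronic energy above the minimum at the reactant end of the path at B3LYP-D3(BJ)/def2-SVP in the gas phase was 1.6 kcal/mol too high, which counts as a hit.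

I return to C4-N8 and N6-N1 once more. 98% of the way along the stretch of the path in which the bonds change, the electronic energy at B3LYP-D3(BJ)/def2-SVP in the gas phase lies 27.9 kcal/mol above the minimum at the reactant end of the path; C4-N8 measures 2.38 Å (bond order 0.09), N6-N1 measures 2.48 Å (0.07). The path goes on beyond the point at 98% of that stretch: the energy there is still 8.9 kcal/mol above the minimum at the product end of the path. The calculation gives a 19.0 kcal/mol reaction energy between the minima at the two ends of the path, in electronic energy at B3LYP-D3(BJ)/def2-SVP in the gas phase.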